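The reactant `C[C:9]([N:4](O)[CH3:5])=[CH2:7]` carries three groups on N4: a hydroxyl group, the methyl carbon C5 and the alkene carbon C9. C9 bears a further methyl group and is drawn with a double bond to the terminal methylene carbon C7. In the product `C/[C:9](=[N:4]\O)[CH2:7][CH3:5]` the hydroxyl group remains on N4, while C5 is found on C7 as the end of an ethyl chain. Comparison of the two drawings gives the changes. C5-N4 breaks. C7-C5 forms. C7-C9 drops to a single bond, and C9-N4 rises to a double bond. The reacting atoms N4, C9, C7 and C5 form a ring of four atoms at the transition state.

From the structures alone, the forecaster reasoned that a saturated methyl carbon has only one bonding lobe and could not bond well to both termini at once. It therefore expected both partial bonds to be long at the transition state, with the forming bond expected to be the longer of the two. The forecaster thought that the hydroxyl group and the methyl group on C9 would offer little help. The forecaster judged the product to be the more stable side, but it reasoned that this would do little against a barrier dominated by poor overlap, so the barrier should be high. The forecaster argued that the stretched breaking bond would have lost most of its order while the forming bond would have gained only a little, so the breaking bond should be further along.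

The saddle point and the energies are the RGD1 data set's: electronic energies at B3LYP-D3/TZVP in the gas phase, each side as the set optimised it. The set assigned the saddle point to this reaction with a trained classifier and reports no path followed from it at a DFT level. Bond orders (Wiberg, IAO basis) and IAO charges are ours, at B3LYP-D3(BJ)/def2-SVP on the set's geometries. The set lists the step the other way round, so the barrier at the set's level is counted from the set's energies of the saddle point and of the side told here as the reactant.

The optimised saddle point has C5-N4 at 2.16 Å and C7-C5 at 2.47 Å at the transition state. For the breaking bond, the forecast of 2.02 Å for C5-N4 came out 0.14 Å too short, which counts as a hit. The forecast of 2.15 Å for C7-C5 came out 0.32 Å too short. What do these distances mean in terms of bonding? The bond-order analysis assigns a bond order of 0.45 for C5-N4 and a bond order of 0.43 for C7-C5. Expressed as shares of the whole change, C5-N4 has made 56% of its change in bond order, and C7-C5 has made 42% of its change in bond order. On the comparison of these two bonds, the blind forecast that C5-N4 would be further along than C7-C5 at the transition state has the numbers leaning in its favour: they put C5-N4 ahead, though not by enough on every measure for a firm call. The three-atom unit beneath the methyl group shows a bond order of 1.38 for C7-C9 at the transition state and a bond order of 1.51 for C9-N4. As to where the structure stands between the two sides, on average the two forming and breaking bonds stand at 49% of their change in bond order, and the saddle point is central.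

The energies come next. The calculation gives a barrier of 73.0 kcal/mol above the reactant. Regarding this height, the blind forecast of 58.0 kcal/mol for the barrier came out 15.0 kcal/mol too low. The two sides are separated by a reaction energy that comes to -18.4 kcal/mol. The back reaction faces a reverse barrier of 91.5 kcal/mol above the product.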